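`COc1cccc[n:5]1.C1CC[CH:7]([Br:2])C1`

Next to the ring nitrogen N5 of `COc1cccc[n:5]1` sits a ring carbon that carries a methoxy group. The ring has six members, and N5 is its only nitrogen. The partner is `[Br:2][CH:7]1CCCC1`, a five-membered carbon ring. Its carbon C7 carries the bromine Br2 and one hydrogen, and two ring methylene carbons flank it. So C7 is a secondary carbon. I write the step out: `COc1cccc[n:5]1.C1CC[CH:7]([Br:2])C1>>COc1cccc[n+:5]1[CH:7]1CCCC1.[Br-:2]`. I read the bonds off that line: N5-C7 forms and C7-Br2 breaks. The left side is neutral. The right side holds a ring cation with the positive charge on N5, and a bromide anion.

The step drawn here, read from left to right, is a Menshutkin-type alkylation of an azine at nitrogen by an alkyl halide.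

Before any number, I go through what a forecaster expected from these structures alone. The forecaster reasoned that C7 would be harder to reach from the side opposite Br2 than a primary carbon. The forecaster argued that the ring carbons flanking C7 would resist flattening at the transition state. It reasoned that the methoxy oxygen would pull electron density from N5 and leave its lone pair less available. It also expected the methoxy group to hinder the approach of the cyclopentyl group. The forecaster concluded that the barrier should stand above that of a plain pyridine with a primary bromide. The forecaster reasoned that the ions would gain from the surrounding medium. It expected the neighbouring groups in the product and the weakened nitrogen to eat into that gain. The forecaster concluded that the reaction would still run downhill by a reduced amount.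

Now, how high is the barrier? I fix my convention here: energies are given in electronic energy at ωB97M-V/def2-TZVP//B3LYP-D3(BJ)/ma-def2-SVP (with p functions on hydrogen) in a conductor-like polarizable continuum model of acetonitrile, unless something else is named, and a barrier is counted from the separated molecules; the geometries were optimised in that medium too. The calculation gives a 17.7 kcal/mol barrier in electronic energy above the separated molecules at ωB97M-V/def2-TZVP//B3LYP-D3(BJ)/ma-def2-SVP (with p functions on hydrogen) in a conductor-like polarizable continuum model of acetonitrile. On the height of the climb: the blind forecast of 27.0 kcal/mol for the barrier in electronic energy above the separated molecules at ωB97M-V/def2-TZVP//B3LYP-D3(BJ)/ma-def2-SVP (with p functions on hydrogen) in a conductor-like polarizable continuum model of acetonitrile was 9.3 kcal/mol too high.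

That number is only the bare electronic energy, so I step through the other kinds. Zero-point energy is the vibrational energy that a molecule keeps even at absolute zero. Going from electronic energy to electronic energy with zero-point energy at B3LYP-D3(BJ)/ma-def2-SVP (with p functions on hydrogen) in a conductor-like polarizable continuum model of acetonitrile moves the barrier, counted from the separated molecules, by 0.1 kcal/mol, which counts as about the same. Enthalpy is my next stop, and there I find an 18.0 kcal/mol barrier in enthalpy above the separated molecules at ωB97M-V/def2-TZVP//B3LYP-D3(BJ)/ma-def2-SVP (with p functions on hydrogen) in a conductor-like polarizable continuum model of acetonitrile. Free energy comes next, and I arrive at a 28.5 kcal/mol barrier in free energy (harmonic, 1 atm) above the separated molecules at ωB97M-V/def2-TZVP//B3LYP-D3(BJ)/ma-def2-SVP (with p functions on hydrogen) in a conductor-like polarizable continuum model of acetonitrile. Going from electronic energy to free energy (harmonic, 1 atm) at B3LYP-D3(BJ)/ma-def2-SVP (with p functions on hydrogen) in a conductor-like polarizable continuum model of acetonitrile raises the barrier, counted from the separated molecules, by 10.8 kcal/mol. I turn to the treatment of the low modes and reach a 30.3 kcal/mol barrier in free energy (low modes after Grimme, 1 atm) above the separated molecules at ωB97M-V/def2-TZVP//B3LYP-D3(BJ)/ma-def2-SVP (with p functions on hydrogen) in a conductor-like polarizable continuum model of acetonitrile. Then I switch the standard state. The harmonic treatment now gives a 26.6 kcal/mol barrier in free energy (harmonic, 1 M) above the separated molecules at ωB97M-V/def2-TZVP//B3LYP-D3(BJ)/ma-def2-SVP (with p functions on hydrogen) in a conductor-like polarizable continuum model of acetonitrile. The low modes after Grimme give a 28.4 kcal/mol barrier in free energy (low modes after Grimme, 1 M) above the separated molecules at ωB97M-V/def2-TZVP//B3LYP-D3(BJ)/ma-def2-SVP (with p functions on hydrogen) in a conductor-like polarizable continuum model of acetonitrile.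

That settles the climb. Where does the step lead?

The step has a reaction energy of -15.1 kcal/mol in electronic energy between the minima at the two ends of the path at ωB97M-V/def2-TZVP//B3LYP-D3(BJ)/ma-def2-SVP (with p functions on hydrogen) in a conductor-like polarizable continuum model of acetonitrile. I also note a reaction energy of -18.2 kcal/mol in electronic energy between the minima at the two ends of the path at B3LYP-D3(BJ)/ma-def2-SVP (with p functions on hydrogen) in a conductor-like polarizable continuum model of acetonitrile. I finish with a reaction energy of -13.7 kcal/mol in electronic energy between the separate, relaxed molecules of the two sides at ωB97M-V/def2-TZVP//B3LYP-D3(BJ)/ma-def2-SVP (with p functions on hydrogen) in a conductor-like polarizable continuum model of acetonitrile. The blind forecast of -3.0 kcal/mol for the reaction energy in electronic energy between the separate, relaxed molecules of the two sides at ωB97M-V/def2-TZVP//B3LYP-D3(BJ)/ma-def2-SVP (with p functions on hydrogen) in a conductor-like polarizable continuum model of acetonitrile was 10.7 kcal/mol too high.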